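In `CN1[C:9](=O)[C:6]1(C)/[CH:3]=[N:5]/N` a ring of three atoms holds the methylated nitrogen, the carbonyl carbon C9 and the quaternary carbon C6. C6 carries a methyl group and the carbon C3, which bears one hydrogen and is doubly bonded to N5; N5 in turn carries an amino group. In the product `Cn1[c:9](=O)[n:5](N)[cH:3][c:6]1C` the same atoms lie in a ring of five atoms: the methylated nitrogen, C9, N5, C3 and C6. Reading one drawing against the other gives the changes. N5-C9 forms. C9-C6 breaks. N5-C3 drops to a single bond, and C6-C3 rises to a double bond. The carbonyl carbon thus passes from C6 to N5 across the C3 bridge, while the bond from C9 to the methylated nitrogen stays as drawn. At the saddle point the reacting atoms C9, C6, C3 and N5 form a ring of four atoms.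

The saddle point and the minima on both sides were optimised at B3LYP-D3(BJ)/def2-SVP; each further level is a single point on those structures. Two questions are open. How high is the barrier for this shift at the level of the geometries, and what do the two further levels give for it? What do the three levels give for the reaction energy? As a convention, what follows is electronic energy at B3LYP-D3(BJ)/def2-SVP in the gas phase wherever nothing else is named, with each barrier counted from the minimum at the reactant end of the path.

For the climb to the saddle point, keeping the structures of the saddle point and of the minima on both sides as B3LYP-D3(BJ)/def2-SVP gave them, the barrier in electronic energy above the minimum at the reactant end of the path in the gas phase is 31.7 kcal/mol at B3LYP-D3(BJ)/def2-SVP, 32.0 kcal/mol at B3LYP/def2-SVP and 36.0 kcal/mol at ωB97M-V/def2-TZVP.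

The reaction energies come next. The level of the geometries gives a -48.9 kcal/mol reaction energy in electronic energy between the minima at the two ends of the path at B3LYP-D3(BJ)/def2-SVP in the gas phase. The single point with the same basis set yields a -47.9 kcal/mol reaction energy in electronic energy between the minima at the two ends of the path at B3LYP/def2-SVP//B3LYP-D3(BJ)/def2-SVP in the gas phase. The third level returns a -49.0 kcal/mol reaction energy in electronic energy between the minima at the two ends of the path at ωB97M-V/def2-TZVP//B3LYP-D3(BJ)/def2-SVP in the gas phase.

The shifts of the barrier against the level of the geometries are taken in the same order. In the calculation, going from B3LYP-D3(BJ)/def2-SVP to B3LYP/def2-SVP//B3LYP-D3(BJ)/def2-SVP, in electronic energy in the gas phase, moves the barrier, counted from the minimum at the reactant end of the path, by 0.3 kcal/mol, which counts as about the same. For the remaining level, going from B3LYP-D3(BJ)/def2-SVP to ωB97M-V/def2-TZVP//B3LYP-D3(BJ)/def2-SVP, in electronic energy in the gas phase, raises the barrier, counted from the minimum at the reactant end of the path, by 4.3 kcal/mol.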